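Look at the groups on and next to the reacting atoms in the reaction as drawn, `[F:3][C:4][F:8].COc1ccccc1C(C)(C)[C:9]#[CH:6]>>COc1ccccc1C(C)(C)[C:9]1=[CH:6][C@:4]1([F:3])[F:8]`. The step drawn here, read from left to right, is an addition of a singlet carbene to an alkyne (a cyclopropene forms).

What does C4 carry? Two fluorine atoms, F3 and F8, and nothing else: as drawn, this carbon has those two bonds and no third. Now turn to the alkyne. Which atoms hold its triple bond? C6 and C9. C6 is the terminal carbon and bears one hydrogen. What sits on C9? A quaternary carbon, which carries two methyl groups and a benzene ring. And where is the methoxy group on that ring? In the ortho position, on the ring carbon next to the one joined to the quaternary carbon. You therefore have two alkyne carbons with different neighbours: a hydrogen on C6, a quaternary carbon on C9.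

Which bonds change? Two bonds form, C4-C6 and C4-C9, each with C4 at one end. C6-C9, drawn as a triple bond in the alkyne, is drawn as a double bond in the product. What happens to F3 and F8? Each is still drawn with a single bond to C4.

What is new in the product? A three-membered ring of C4, C6 and C9. In that ring, C4 bears F3 and F8, C6 bears its hydrogen, and C9 bears the quaternary carbon. The benzene ring, its methoxy group and the two methyl groups are drawn alike on both sides of the arrow.

Barriers from the separated molecules, in electronic energy, in the gas phase, on geometries optimised at B3LYP-D3(BJ)/def2-SVP. At B3LYP-D3(BJ)/def2-SVP this step's barrier is 4.0 kcal/mol, at B3LYP-D3(BJ)/def2-TZVP 7.6 kcal/mol: a move by +3.6 kcal/mol. That move has a median of +2.9 kcal/mol in its class (30 steps computed alike) and runs from +2.3 kcal/mol to +3.5 kcal/mol in eight of ten: this step lies over the upper end of that span. Add the class's median to a barrier at B3LYP-D3(BJ)/def2-SVP: in eight of ten or more of these steps the sum lay within 0.6 kcal/mol of the barrier at B3LYP-D3(BJ)/def2-TZVP; on a next step of the class allow for as much. For this step the sum is 6.9 kcal/mol and the barrier at B3LYP-D3(BJ)/def2-TZVP 7.6 kcal/mol: 0.7 kcal/mol apart, outside the allowance; without the median added the miss is 3.6 kcal/mol; this step is itself among the 30 steps counted.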